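`[H]/N=[CH:1]/[C:5](N)(C=O)[C-:8]=[NH2+:7]`

Question: for the shift of the imine carbon C1 from C5 to C8 in `[H]/N=[CH:1]/[C:5](N)([C-:8]=[NH2+:7])C=O`, how high is the barrier, and how much does the number move when the level of theory is changed?

Answer. Two bonds carry the step. C8-C1 forms, and C5-C1 breaks. In the labelled reactant `[H]/N=[CH:1]/[C:5](N)(C=O)[C-:8]=[NH2+:7]`, C5 is a carbon with four substituents: the imine carbon C1, an amino group, a formyl group and C8. C8 is drawn with a negative formal charge and a double bond to N7, which is drawn with a positive formal charge and two hydrogens. The migrating group therefore moves from one carbon to its direct neighbour. In the product `[H]/N=[CH:1]/[C:8]([NH2:7])=[C:5](\N)C=O`, C1 sits on C8, and both formal charges are gone. C8-N7 drops to a single bond, leaving N7 as a plain amino group. C8-C5 rises to a double bond, with an amino group on each of its two carbons. The whole change reads `[H]/N=[CH:1]/[C:5](N)(C=O)[C-:8]=[NH2+:7]>>[H]/N=[CH:1]/[C:8]([NH2:7])=[C:5](\N)C=O`.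

At the saddle point the reacting atoms C1, C5 and C8 form a ring of three atoms, the migrating carbon bridging the two carbons between which it travels.

The saddle point and the minima on both sides of it were optimised at a single level, and each other level enters as a single-point energy on those geometries. As for the conventions, the level is B3LYP-D3(BJ)/def2-SVP in the gas phase and the energies are given in electronic energy, unless something else is named; a barrier is counted from the minimum at the reactant end of the path.

What remains open can be put as questions. How high is the climb from the reactant minimum to the three-membered saddle point? What does each of the levels make of it? What is the share of the dispersion term? How far does the number move with the other functional and basis set?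

For the barriers, the calculation gives the following: on the geometries optimised at B3LYP-D3(BJ)/def2-SVP, the saddle point's and those of the minima on both sides, the barrier in electronic energy above the minimum at the reactant end of the path in the gas phase comes to 16.6 kcal/mol at B3LYP/def2-SVP, 21.2 kcal/mol at ωB97M-V/def2-TZVP and 17.1 kcal/mol at B3LYP-D3(BJ)/def2-SVP.

The reaction energies come next. At the geometry's own level the calculation gives a reaction energy of -57.9 kcal/mol in electronic energy between the minima at the two ends of the path at B3LYP-D3(BJ)/def2-SVP in the gas phase. With the dispersion term left out it gives a reaction energy of -58.4 kcal/mol in electronic energy between the minima at the two ends of the path at B3LYP/def2-SVP//B3LYP-D3(BJ)/def2-SVP in the gas phase. The third level yields a reaction energy of -48.0 kcal/mol in electronic energy between the minima at the two ends of the path at ωB97M-V/def2-TZVP//B3LYP-D3(BJ)/def2-SVP in the gas phase.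

Now the shifts of the barrier against the geometry's own level. According to the calculation, at B3LYP-D3(BJ)/def2-SVP, in electronic energy, the D3(BJ) dispersion term moves the barrier, counted from the minimum at the reactant end of the path, by 0.6 kcal/mol, which counts as about the same. For the change of functional and basis set, going from B3LYP-D3(BJ)/def2-SVP to ωB97M-V/def2-TZVP//B3LYP-D3(BJ)/def2-SVP, in electronic energy in the gas phase, raises the barrier, counted from the minimum at the reactant end of the path, by 4.1 kcal/mol.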